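What could the forecaster see? It saw the structures, the bonds that change, the level and the medium. It saw no number of the calculation. I start from the same drawing: `C[N:9]1[CH:7](N)[NH:2][C:5](C)(C)[CH2:1]1>>C/[N:9]=[CH:1]/[CH:5](C)C.[H]/[N:2]=[CH:7]/N`.

I read the reactant first. It is a five-membered ring of N9, C7, N2, C5 and C1. N9 carries a methyl group. C7 carries an amino group and sits between the two ring nitrogens. C5 carries two methyl groups. C1 carries H1. I commit to the changes now. C1-H1 breaks and C5-H1 forms. C7-N9 breaks and C5-N2 breaks. C1-N9 rises to a double bond, and C7-N2 rises to a double bond. The ring opens into two fragments, `C/N=C/C(C)C` and `[H]/N=C/N`.

Now the forecaster's reasoning. The forecaster reasoned that a hydrogen bridged between C1 and C5 would overlap poorly. It thought the shift would be costly for that reason. It argued that the lone pairs on N9 and N2 should help. It concluded that three bonds breaking in concert with that bridge would still make this a costly step. The forecaster reasoned that trading ring sigma bonds for carbon-nitrogen pi bonds would cost energy overall. It inferred that the transition state should resemble the products. It expected C1-H1 to be stretched past a normal bond. It expected C7-N9 to be long already. It concluded that the saddle point would lie late.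

I go to the calculation now. The saddle point has a single imaginary frequency of 759i cm-1. Of the stretching of the four forming and breaking bonds in the imaginary mode, C5-H1 makes up 77%. The path runs in one stage.

How high is the step? The level is M06-2X/def2-TZVP//B3LYP-D3(BJ)/def2-SVP in the gas phase and the energies are given in electronic energy, unless something else is named; a barrier is counted from the minimum at the reactant end of the path. The calculation gives a barrier of 85.2 kcal/mol in electronic energy above the minimum at the reactant end of the path at M06-2X/def2-TZVP//B3LYP-D3(BJ)/def2-SVP in the gas phase. The blind forecast of 65.0 kcal/mol for the barrier in electronic energy above the minimum at the reactant end of the path at M06-2X/def2-TZVP//B3LYP-D3(BJ)/def2-SVP in the gas phase lies 20.2 kcal/mol under the calculated value.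

I take the departing hydrogen next. The optimised structures have a C1-H1 distance of 1.10 Å at the reactant end of the path and a C1-H1 distance of 1.21 Å at the transition state. The forecast of 1.35 Å for C1-H1 is 0.14 Å longer than the calculated value.

Then the far side of the ring. Here I find a C7-N9 distance of 1.47 Å at the reactant end of the path and a C7-N9 distance of 2.52 Å at the transition state. The forecast of 2.10 Å for C7-N9 is 0.42 Å shorter than the calculated value.

The other ring bond comes next, with a C5-N2 distance of 1.48 Å at the reactant end of the path and a C5-N2 distance of 2.28 Å at the transition state. For the arriving hydrogen I note a C5-H1 distance of 1.65 Å and a C5-H1 distance of 1.11 Å at the product end of the path.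

Distances alone leave me short of a common scale. By bond order is meant the Wiberg bond order in the IAO basis, by charge the IAO charge, at B3LYP-D3(BJ)/def2-SVP. The two ring bonds that break hold a C7-N9 bond order of 0.14 at the transition state and a C5-N2 bond order of 0.23. For the two new double bonds I read a C1-N9 bond order of 1.32 and a C7-N2 bond order of 1.63.

Now I ask how far each bond has come. C7-N9 has made 86% of its change in bond order. C5-N2 has made 77% of its change in bond order. C1-H1 has made 34% of its change in bond order. C5-H1 has made 25% of its change in bond order. On average the four forming and breaking bonds stand at 55% of their change in bond order. The blind forecast that the transition state would be late does not hold: the saddle point is central.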